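Look at `[CH2:1]=[N+:6]=[N-:3].COc1cccc(C[C:5]#[CH:2])c1>>COc1cccc(C[C:5]2=[CH:2][CH2:1][N:6]=[N:3]2)c1` and ask which bonds have to change. Two new bonds form, C1-C2 and N3-C5, and none of the drawn bonds breaks outright. C1-N6 drops to a single bond, and C2-C5 goes from a triple to a double bond. Where do the new bonds land? The methylene end C1 joins the terminal alkyne carbon C2, and N3 joins C5, the alkyne carbon that carries the side chain with the methoxy-substituted benzene ring. The product holds a new ring of five atoms.

The step drawn here, read from left to right, is a 1,3-dipolar cycloaddition of a diazo compound to an alkyne.

The saddle point and the minima on both sides were optimised at B3LYP-D3(BJ)/def2-SVP, and every other level you meet today is a single point on those structures. At that saddle point the reacting atoms form a ring of five atoms. Two questions are open. How high is the barrier where the structures came from? And what does each other level give for the same structures?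

For everything that comes now, unless the sentence names something else, read every energy as electronic energy at B3LYP-D3(BJ)/def2-SVP in the gas phase and every barrier as measured from the separated molecules. Begin at the source of the structures. The calculation gives a barrier that comes to 13.5 kcal/mol above the separated molecules, in electronic energy at B3LYP-D3(BJ)/def2-SVP in the gas phase. For the whole step, it gives a reaction energy of -56.8 kcal/mol between the separate, relaxed molecules of the two sides, in electronic energy at B3LYP-D3(BJ)/def2-SVP in the gas phase.

Now go through the names, one at a time. What comes with B3LYP/def2-SVP? You get a barrier that comes to 18.4 kcal/mol above the separated molecules, in electronic energy at B3LYP/def2-SVP//B3LYP-D3(BJ)/def2-SVP in the gas phase, alongside a reaction energy of -51.6 kcal/mol between the separate, relaxed molecules of the two sides, in electronic energy at B3LYP/def2-SVP//B3LYP-D3(BJ)/def2-SVP in the gas phase. Going from B3LYP-D3(BJ)/def2-SVP to B3LYP/def2-SVP//B3LYP-D3(BJ)/def2-SVP, in electronic energy in the gas phase, raises the barrier, counted from the separated molecules, by 4.9 kcal/mol.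

Keep that functional and change the basis set: what does B3LYP/6-31G(d) say? Computed on the same structures, the step shows a barrier that comes to 16.5 kcal/mol above the separated molecules, in electronic energy at B3LYP/6-31G(d)//B3LYP-D3(BJ)/def2-SVP in the gas phase, alongside a reaction energy of -55.9 kcal/mol between the separate, relaxed molecules of the two sides, in electronic energy at B3LYP/6-31G(d)//B3LYP-D3(BJ)/def2-SVP in the gas phase. Going from B3LYP-D3(BJ)/def2-SVP to B3LYP/6-31G(d)//B3LYP-D3(BJ)/def2-SVP, in electronic energy in the gas phase, raises the barrier, counted from the separated molecules, by 3.0 kcal/mol.

Another functional now, with another basis set: M06-2X/def2-TZVP. Here the step has a barrier that comes to 18.2 kcal/mol above the separated molecules, in electronic energy at M06-2X/def2-TZVP//B3LYP-D3(BJ)/def2-SVP in the gas phase, and with it a reaction energy of -53.5 kcal/mol between the separate, relaxed molecules of the two sides, in electronic energy at M06-2X/def2-TZVP//B3LYP-D3(BJ)/def2-SVP in the gas phase. Going from B3LYP-D3(BJ)/def2-SVP to M06-2X/def2-TZVP//B3LYP-D3(BJ)/def2-SVP, in electronic energy in the gas phase, raises the barrier, counted from the separated molecules, by 4.7 kcal/mol.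

Two levels remain, one functional with two basis sets. Take ωB97X-D/6-311+G(d,p) next. The saddle point now stands at a barrier that comes to 17.2 kcal/mol above the separated molecules, in electronic energy at ωB97X-D/6-311+G(d,p)//B3LYP-D3(BJ)/def2-SVP in the gas phase, and the step carries a reaction energy of -59.3 kcal/mol between the separate, relaxed molecules of the two sides, in electronic energy at ωB97X-D/6-311+G(d,p)//B3LYP-D3(BJ)/def2-SVP in the gas phase. Going from B3LYP-D3(BJ)/def2-SVP to ωB97X-D/6-311+G(d,p)//B3LYP-D3(BJ)/def2-SVP, in electronic energy in the gas phase, raises the barrier, counted from the separated molecules, by 3.7 kcal/mol.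

And the last one, ωB97X-D/def2-TZVP? Your answer is a barrier that comes to 18.7 kcal/mol above the separated molecules, in electronic energy at ωB97X-D/def2-TZVP//B3LYP-D3(BJ)/def2-SVP in the gas phase, next to a reaction energy of -57.4 kcal/mol between the separate, relaxed molecules of the two sides, in electronic energy at ωB97X-D/def2-TZVP//B3LYP-D3(BJ)/def2-SVP in the gas phase. Going from B3LYP-D3(BJ)/def2-SVP to ωB97X-D/def2-TZVP//B3LYP-D3(BJ)/def2-SVP, in electronic energy in the gas phase, raises the barrier, counted from the separated molecules, by 5.2 kcal/mol.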